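How high is the barrier for this one step? I write the step down: `[O:9]=[CH:3]c1ccc(OCCCOc2ccc(C=O)cc2)cc1.CN1[C:5]SC(=C1C)C.CO>>[O-:9][C@@H:3]([c:5]1sc(c(C)[n+]1C)C)c1ccc(OCCCOc2ccc(cc2)C=O)cc1.CO`. In kind, the step is an addition of an N-heterocyclic carbene to an aldehyde, with methanol beside the oxygen.

I read the left side. C3 is an aldehyde carbon: it carries one hydrogen, a double bond to O9 and a benzene ring. That ring bears an ether oxygen para to the aldehyde group, and a three-carbon chain runs from that oxygen to a second ring with a second aldehyde group. That second aldehyde group is the same on both sides. C5 is the carbene carbon of a five-membered ring, bonded to sulfur and to the methylated nitrogen. The methanol is the same on both sides.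

Now the right side. C3-C5 forms. O9-C3 becomes single. O9 bears a formal negative charge and the ring nitrogen a formal positive charge.

Bond orders are Wiberg's, by GFN2-xTB.

I have two questions. How long is C3-C5 in the transition state? How far have C3-C5 and O9-C3 changed there? The computed structure has C3-C5 at 2.06 Å at the saddle. On bond order, the calculated saddle point carries C3-C5 with a bond order of 0.36 and O9-C3 with a bond order of 1.56. For comparison I take C3-C5 at 1.53 Å at the end of the path.

That leaves my opening question. The geometries and energies were produced by OrbMol v2, which is a neural network potential. The potential mimics ωB97M-V with def2-TZVPD. A small network trained on related steps at the potential's target DFT level corrected each electronic energy. Counting starts at the minimum on the reactant side, in gas-phase free energy (low modes after Grimme, 298 K, 1 atm); at the reactant end the molecules form a single complex. I commit to the answer: the calculation gives a barrier that comes to 8.0 kcal/mol. One thing remains: where does the step stop? I close with a reaction energy that comes to -0.8 kcal/mol from the first minimum to the last, with the products still together as one complex. Only one starting arrangement and conformer of the partners was followed. Not drawn is a hydrogen bond at all three points, from a hydroxyl hydrogen of the methanol to O9. Thermal terms stem from the uncorrected potential.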